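How high is the barrier for `[CH2:7]=[NH+:3][CH2-:6].COC(OC)/[CH:9]=[CH:4]\C>>COC(OC)[C@H:9]1[CH2:6][NH:3][CH2:7][C@H:4]1C`, and what does its transition state look like?

At first sight the forecaster reasoned that an unsubstituted ylide should be very reactive, with a filled orbital lying high. It thought the barrier should start out low on that account. Before we follow that thought any further, let us pin down what is on the page.

As drawn, from left to right, this step is a 1,3-dipolar cycloaddition of an azomethine ylide to an alkene.

Partner A is `[CH2:7]=[NH+:3][CH2-:6]`, which bears N3, C6 and C7, and partner B is `C/[CH:4]=[CH:9]\C(OC)OC`, which bears C4 and C9.

Take a moment to read the drawing with the labels in hand. C6 and C7 are the two carbons bound to N3. C9 carries the dimethoxymethyl group and C4 carries the methyl group, and those two carbons share the double bond. Two bonds form, C7-C4 and C6-C9, and they close a five-membered ring holding N3, C6, C9, C4 and C7. In the same step C4-C9 drops to a single bond, and C7-N3 drops to a single bond as well. The methyl group and the dimethoxymethyl group end up on neighbouring ring carbons.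

Now back to the forecaster, who turned next to partner B. The forecaster judged this alkene to be unactivated. It expected little orbital assistance, because the methyl group would be a weak donor and the dimethoxymethyl group would be only weakly withdrawing. It also expected the cis pair of groups to add a cost as the ylide came in. The forecaster concluded that the barrier should come from balancing the reactive dipole against this alkene.

For the lengths, the forecaster reasoned that the two ends of partner A should be equivalent, so any unevenness would have to come from the alkene. It judged C9 to be slightly the more electrophilic end, probably mistakenly, since with these two groups that end should be C4. It therefore expected C6-C9 to be a little shorter than C7-C4, and it expected the difference to be small. With a low barrier and a strongly exothermic ring closure, the forecaster expected an early transition state. It pictured both partners still close to their starting shapes.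

Now to the calculation. What follows is electronic energy at ωB97M-V/def2-TZVP on geometries from B3LYP-D3(BJ)/def2-SVP in the gas phase, with each barrier counted from the separated molecules, wherever nothing else is named.

Take the energies one at a time. The calculation finds a barrier of 3.4 kcal/mol in electronic energy above the complex of the two partners at ωB97M-V/def2-TZVP//B3LYP-D3(BJ)/def2-SVP in the gas phase. Alongside it stands a barrier of 2.4 kcal/mol in electronic energy above the separated molecules at ωB97X-D/def2-TZVP//B3LYP-D3(BJ)/def2-SVP in the gas phase. Last comes a barrier of 0.9 kcal/mol in electronic energy above the separated molecules at ωB97M-V/def2-TZVP//B3LYP-D3(BJ)/def2-SVP in the gas phase. The blind forecast of 12.0 kcal/mol for the barrier in electronic energy above the separated molecules at ωB97M-V/def2-TZVP//B3LYP-D3(BJ)/def2-SVP in the gas phase proved 11.1 kcal/mol too high.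

Over the whole step there is a reaction energy of -72.9 kcal/mol in electronic energy between the separate, relaxed molecules of the two sides at ωB97M-V/def2-TZVP//B3LYP-D3(BJ)/def2-SVP in the gas phase.

What does it cost each partner to reach the saddle point? The electronic distortion energy of partner B at B3LYP-D3(BJ)/def2-SVP in the gas phase, 6.5 kcal/mol, is larger than that of partner A, 4.6 kcal/mol. Against those costs stands an electronic interaction energy of -12.3 kcal/mol between the two distorted partners at the transition state at B3LYP-D3(BJ)/def2-SVP in the gas phase.

Where do the frontier orbitals stand? The gap from the HOMO of partner A to the LUMO of partner B at B3LYP-D3(BJ)/def2-SVP, 4.4 eV, is smaller than the gap from the HOMO of partner B to the LUMO of partner A at B3LYP-D3(BJ)/def2-SVP, 7.0 eV.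

Next, look at the geometry of the saddle point, one forming bond at a time. The optimised structure has C7-C4 measuring 2.52 Å at the transition state. The forecast of 2.25 Å for C7-C4 proved 0.27 Å too short.

Across the ring stands C6-C9 measuring 2.54 Å. The forecast of 2.20 Å for C6-C9 proved 0.34 Å too short.

For scale, the path ends with C7-C4 measuring 1.54 Å at the product end of the path and C6-C9 measuring 1.56 Å.

Two more questions remain, and both need a definition. By bond order is meant the Wiberg bond order in the IAO basis, by charge the IAO charge, at B3LYP-D3(BJ)/def2-SVP.

How has charge moved between the two partners by the saddle point? Partner A has given up 0.12 e of charge at the transition state, and partner B has taken up 0.12 e of charge at the transition state.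

How far has the bonding come? Among the bonds already present, the structure has C4-C9 with a bond order of 1.67 at the transition state, C7-N3 with a bond order of 1.34 and N3-C6 with a bond order of 1.36. The new bonds stand at C7-C4 with a bond order of 0.23 and C6-C9 with a bond order of 0.21. The two forming bonds have made 20% of their change in bond order on average. The blind forecast that the transition state would be early holds: the transition state is early.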